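`N#CC1=CC(=O)[CH:5]=[CH:10]C1=O.C[C:3](=[O:4])[O:7][OH:6]`

The bonds to make are C5-O6, C10-O6 and H6-O4, and the bonds to break are O6-H6 and O6-O7, all in this one step: `N#CC1=CC(=O)[CH:5]=[CH:10]C1=O.C[C:3](=[O:4])[O:7][OH:6]>>N#CC1=CC(=O)[C@H:5]2[C@@H:10](C1=O)[O:6]2.C[C:3]([OH:4])=[O:7]`. The step drawn here, read from left to right, is an epoxidation of an alkene by a peracid (the Prilezhaev reaction).

Take the left side as you would on a whiteboard. The ring has six atoms, with two carbonyl groups and two carbon-carbon double bonds. The cyano group sits on one of those double bonds. The other double bond is C5-C10, with one hydrogen on each carbon. In the peracid, O6 carries H6 and is joined to O7, O7 is joined to C3, and O4 is the carbonyl oxygen on C3.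

Now the drawn changes. O6 has to leave O7 and end up bonded to both C5 and C10, and C5-C10 drops to a single bond. H6 has to move from O6 to O4. On the acid side, C3-O7 rises to a double bond and C3-O4 drops to a single bond. The product `N#CC1=CC(=O)[C@@H]2O[C@@H]2C1=O` has a three-membered ring that holds one oxygen, and the other product is `CC(=O)O`.

For the numbers that come next, the level is B3LYP-D3(BJ)/def2-SVP in the gas phase and the energies are given in electronic energy, unless something else is named; a barrier is counted from the complex of the two partners. For the bonds, the bond orders are of Wiberg's kind, in the IAO basis and the charges are IAO charges.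

In the calculation, with O6 as the atom to watch, 28% into the stretch of the path in which the bonds change, the electronic energy at B3LYP-D3(BJ)/def2-SVP in the gas phase stands at 22.5 kcal/mol above the complex of the two partners; C5-O6 is 2.16 Å long (bond order 0.16), C10-O6 is 2.19 Å long (0.15), H6-O4 is 1.53 Å long (0.18), O6-H6 is 1.02 Å long (0.68), O6-O7 is 1.66 Å long (0.77).

Where does the transition state lie? The transition state comes at 51% of the stretch of the path in which the bonds change. How far have the bond changes come there? Judged by how far the bond changes have come, the transition state is early. And how high is that point? The calculation gives a barrier in electronic energy above the complex of the two partners at B3LYP-D3(BJ)/def2-SVP in the gas phase that comes to 28.7 kcal/mol. Beside it stands a barrier in electronic energy above the complex of the two partners at ωB97M-V/def2-TZVP//B3LYP-D3(BJ)/def2-SVP in the gas phase that comes to 38.2 kcal/mol.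

The path runs in one stage. Do the two new bonds to O6 keep pace with each other at the top? C5-O6 and C10-O6 are about equally far along at the transition state. How does the breaking O6-O7 compare with the forming H6-O4 there? At the transition state, O6-O7 is further along than H6-O4. And does the hydrogen leave O6 and arrive on O4 as one motion, or one after the other? Along the path H6-O4 and O6-H6 change together.

Past the transition state, O6 is again the atom to watch, along with H6, and 96% into the stretch of the path in which the bonds change, the electronic energy at B3LYP-D3(BJ)/def2-SVP in the gas phase stands at 11.5 kcal/mol below the complex of the two partners; C5-O6 is 1.57 Å long (bond order 0.84), C10-O6 is 1.61 Å long (0.82), H6-O4 is 0.99 Å long (0.73), O6-H6 is 1.62 Å long (0.13), O6-O7 is 2.24 Å long (0.04). The point at 96% of that stretch is not the path's end: its energy stands 31.2 kcal/mol above the minimum at the product end of the path. The step comes with a reaction energy of -42.7 kcal/mol in electronic energy between the minima at the two ends of the path at B3LYP-D3(BJ)/def2-SVP in the gas phase.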